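Here is today's step: `FC(F)(F)[C:6]([CH:9]=[CH2:5])=[CH2:3].C[C:8](C=O)=[CH2:2]>>C[C@@:8]1(C=O)[CH2:3][C:6](C(F)(F)F)=[CH:9][CH2:5][CH2:2]1`. The forecaster's first thought on seeing these structures was that the pairing would be a poor one. Partner A is `[CH2:5]=[CH:9][C:6](=[CH2:3])C(F)(F)F`, which bears C3, C5, C6 and C9, and partner B is `[CH2:2]=[C:8](C)C=O`, which bears C2 and C8. As drawn, from left to right, this step is a Diels-Alder reaction.

Read the drawing with me. Two bonds form, C5-C2 and C3-C8, and a ring of six atoms closes. C9-C6 rises to a double bond, while C5-C9, C6-C3 and C2-C8 each drop to a single bond. The trifluoromethyl group stands on C6, and C8 bears a methyl group and the formyl group.

What made the pairing look poor? The forecaster reasoned that the trifluoromethyl group would drain electron density from partner A. The forecaster reasoned that the formyl group would drain it from partner B, and it concluded that neither partner would give electrons readily. The forecaster judged that this poor match should raise the barrier.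

And the two new bonds? The forecaster thought they should differ markedly in length. The forecaster argued that C3-C8 should trail because C8 is the more substituted carbon and becomes a quaternary centre. It expected C5-C2 between two methylene carbons to be well along. The forecaster concluded that with one bond advanced and one hardly begun the transition state would stand roughly midway along the path.

Now let us turn to the computed structures. The calculation follows the endo path, with the formyl group s-cis to the C2-C8 double bond, and the reacting atoms form a ring of six atoms at its transition state. Begin with the bond between the two methylene ends: the optimised structure has a C5-C2 distance of 2.09 Å at the transition state. The forecast of 2.15 Å for C5-C2 came out 0.06 Å too long, which counts as a hit. At the other end of the ring, the saddle point shows a C3-C8 distance of 2.59 Å. The forecast of 2.45 Å for C3-C8 came out 0.14 Å too short, which counts as a hit. For comparison, the finished ring has a C5-C2 distance of 1.53 Å at the product end of the path and a C3-C8 distance of 1.54 Å.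

Next come bond orders and charges. The charges are IAO charges and the bond orders are of Wiberg's kind, in the IAO basis, at B3LYP-D3(BJ)/def2-SVP. The saddle point carries a bond order of 0.44 for C5-C2 at the transition state and a bond order of 0.20 for C3-C8. Within partner A, the same point has a bond order of 1.31 for C9-C6, a bond order of 1.47 for C5-C9 and a bond order of 1.57 for C6-C3. Partner B holds a bond order of 1.44 for C2-C8. How far has each new bond come? C5-C2 has made 44% of its change in bond order, and C3-C8 has made 20% of its change in bond order. On average the two forming bonds stand at 32% of their change in bond order, and the calculation assigns a synchronicity of 0.63 at the transition state. Now for the place of the saddle point on the path: the blind forecast that the transition state would be central does not hold: the saddle point is early. Has charge moved between the partners? Partner A has given up 0.07 e of charge at the transition state, and partner B has taken up 0.07 e of charge at the transition state.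

Energies are next. The setting, unless another is named: electronic energy, ωB97M-V/def2-TZVP//B3LYP-D3(BJ)/def2-SVP, the gas phase, with a barrier measured from the separated molecules. What does the step as a whole deliver? Closing the ring comes with a reaction energy that comes to -47.0 kcal/mol between the separate, relaxed molecules of the two sides, in electronic energy at ωB97M-V/def2-TZVP//B3LYP-D3(BJ)/def2-SVP in the gas phase. What does it cost to bend both partners into their saddle-point shapes, and what comes back? The 16.5 kcal/mol of electronic energy to distort partner A, the 12.5 kcal/mol of electronic energy to distort partner B and the electronic interaction energy of -18.0 kcal/mol between them add up to the barrier of 11.0 kcal/mol in electronic energy above the separated molecules at B3LYP-D3(BJ)/def2-SVP in the gas phase. Does the medium change the picture in the calculation? At B3LYP-D3(BJ)/def2-SVP, in electronic energy, the SMD (solvation model based on density) continuum model of acetonitrile in place of the gas phase lowers the barrier, counted from the separated molecules, by 1.9 kcal/mol. For the other medium, at B3LYP-D3(BJ)/def2-SVP, in electronic energy, the SMD (solvation model based on density) continuum model of toluene in place of the gas phase moves the barrier, counted from the separated molecules, by 0.6 kcal/mol: the two values count as about the same. How high is the climb, then? Level after level on the same structures (the saddle point and the minima on both sides, from B3LYP-D3(BJ)/def2-SVP), the barrier in electronic energy above the separated molecules in the gas phase reads 11.0 kcal/mol at B3LYP-D3(BJ)/def2-SVP, 21.1 kcal/mol at B3LYP/6-31G(d), 13.9 kcal/mol at M06-2X/6-31G(d), 12.8 kcal/mol at PBE0-D3(BJ)/def2-TZVP and 18.4 kcal/mol at ωB97M-V/def2-TZVP. The blind forecast of 24.0 kcal/mol for the barrier in electronic energy above the separated molecules at ωB97M-V/def2-TZVP//B3LYP-D3(BJ)/def2-SVP in the gas phase came out 5.6 kcal/mol too high.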